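`CC(=O)[C:2]#[N+:7][O-:6].C[C:9]#[C:3]Br`

The ring of atoms to keep in view holds five at the saddle point, C2, N7, O6, C3 and C9, and the reaction that brings them into it is `CC(=O)[C:2]#[N+:7][O-:6].C[C:9]#[C:3]Br>>CC(=O)[c:2]1[n:7][o:6][c:3](Br)[c:9]1C`. As drawn, from left to right, this step is a 1,3-dipolar cycloaddition of a nitrile oxide to an alkyne.

The left-hand molecule, `CC(=O)[C:2]#[N+:7][O-:6]`, is acetyl nitrile oxide. Its reacting stretch reads C2, N7, O6 in a row: C2 is joined to N7 by a triple bond, N7 carries the formal plus charge, and O6, the terminal atom, carries the formal minus charge. C2 has one other substituent, the acetyl group, attached through its carbonyl carbon. That carbonyl lies outside the reacting atoms and is drawn the same on both sides.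

The partner, `C[C:9]#[C:3]Br`, is propyne with bromine on its terminal carbon. C9 bears the methyl group, C3 bears the bromine, and the two are joined by a triple bond. Neither of them carries a hydrogen, and the same goes for all five reacting atoms.

The two ends of this alkyne carry different groups, so the pairing as drawn is worth writing down: the methyl-bearing carbon meets the acetyl-bearing carbon, and the bromine-bearing carbon meets the oxygen. C2-C9 forms as a new carbon-carbon bond. O6-C3 forms as a new carbon-oxygen bond. C2-N7 drops to a double bond, and C9-C3 drops to a double bond. The carbon-bromine bond is drawn intact on both sides.

New in the product, `CC(=O)[c:2]1[n:7][o:6][c:3](Br)[c:9]1C`, is an isoxazole ring of five atoms, free of formal charges, with the acetyl group on C2, the methyl group on C9 and the bromine on C3.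

In this class two molecules meet at the saddle point; level, geometries and harmonic frequencies: B3LYP-D3(BJ)/def2-SVP, gas phase; both barriers count from the separated molecules. Vibrations keep half a quantum each even at absolute zero: the zero-point energy; its change on the way to the saddle point goes into the barrier. 11.3 kcal/mol in electronic energy, 11.9 kcal/mol with zero-point energy: a correction of +0.6 kcal/mol. Four in five of 118 counted reactions of the class show a correction from +0.3 kcal/mol to +1.0 kcal/mol, median +0.6 kcal/mol. A margin of 0.4 kcal/mol around the electronic barrier plus 0.6 kcal/mol took in at least four in five of these reactions: keep it for a further reaction. For this reaction the sum is 11.9 kcal/mol, the computed barrier 11.9 kcal/mol: a gap of 0.0 kcal/mol, inside the margin.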